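`CO[C:3]1=[CH:9][C@H:2]2[C:10](=O)[O:1][C@@H:6]1[C:7](Br)=[C:11]2C>>CO[c:3]1[cH:9][cH:2][c:11](C)[c:7](Br)[cH:6]1.O=[C:10]=[O:1]`

`CO[C:3]1=[CH:9][C@@H:2]2[C:10](=O)[O:1][C@H:6]1[C:7](OC)=[C:11]2C>>CO[c:3]1[cH:9][cH:2][c:11](C)[c:7](OC)[cH:6]1.O=[C:10]=[O:1]`

As drawn, from left to right, either reaction is a retro-Diels-Alder loss of carbon dioxide from the bicyclic adduct of a 2-pyrone and an alkyne.

Same in the bromo member and the methoxy member: the bicyclic skeleton and everything on it, apart from one group. Six carbons, C2, C9, C3, C6, C7 and C11, make up a six-membered carbocycle. C10 and O1 span it as a two-atom lactone bridge between the bridgehead carbons C2 and C6. C10 carries the carbonyl oxygen and is bonded to C2, while O1 is bonded to C6. The other two bridges are alkenes, with C9-C3 and C11-C7 drawn double. C3 carries a methoxy group and C11 a methyl group in both members.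

As drawn, C2-C10 breaks and C6-O1 breaks, and no new bond forms between atoms that were apart.

The changed group is on C7: a bromine atom in the bromo member, a methoxy group in the methoxy member. C7 is an alkene carbon directly bonded to C6, which gives up O1, and C11 stands between C7 and C2.

C10 leaves with O1 and the carbonyl oxygen as carbon dioxide. The six carbons of the carbocycle end up as a benzene ring that keeps the groups on C3, C7 and C11.

All barriers here are electronic energies in the gas phase; both members' barriers are counted from the reactant at its lowest located minimum; each structure is the one optimised at B3LYP-D3(BJ)/def2-SVP, whatever the level of its energy; which barrier is the lower is said only for gaps over 1.0 kcal/mol.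

At B3LYP-D3(BJ)/def2-SVP the barrier is 17.8 kcal/mol for the bromo member and 16.2 kcal/mol for the methoxy member: the methoxy member has the lower barrier, by 1.6 kcal/mol.

At B3LYP-D3(BJ)/def2-TZVP one finds a barrier of 15.7 kcal/mol for the bromo member and of 14.1 kcal/mol for the methoxy member: the methoxy member has the lower barrier, by 1.6 kcal/mol.

With the change of level the bromo member's barrier moves by -2.1 kcal/mol and the methoxy member's by -2.1 kcal/mol; the gap, the methoxy member's barrier less the bromo member's, stays at -1.6 kcal/mol: unchanged to the tenth.

Over 329 counted pairs, made of 247 reactions of this class, a single barrier moves by a median of 1.6 kcal/mol, the gap of a pair by a median of 0.2 kcal/mol, signs left aside; eight of ten gaps stay within 0.3 kcal/mol; where the gap is called at B3LYP-D3(BJ)/def2-SVP, in 129 pairs, the order holds at B3LYP-D3(BJ)/def2-TZVP in 111, turns in none and is too close to call in 18; this pair is one of those counted.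

If a further pair of this class is in question, the gap at B3LYP-D3(BJ)/def2-SVP stands for the gap at B3LYP-D3(BJ)/def2-TZVP, give or take 0.3 kcal/mol in eight cases of ten; a barrier by itself moves by 1.6 kcal/mol in the median, at least twice as far as a gap (0.2 kcal/mol); the 0.3 kcal/mol comes from the spread of the gaps' moves and says nothing of the error of either level.

The gap of this pair moves by 0.0 kcal/mol, which lies within the 0.3 kcal/mol that covers eight cases of ten; the methoxy member has the lower barrier at B3LYP-D3(BJ)/def2-SVP and at B3LYP-D3(BJ)/def2-TZVP alike: the order holds.

How often such an estimate holds was counted on some computed cases of the class; for further cases it may hold less often.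

With the geometries unchanged, a better level, ωB97M-V/def2-TZVP, gives barriers of 22.6 kcal/mol for the bromo member and 21.1 kcal/mol for the methoxy member.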